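`O=c1o[cH:5][c:6](C(F)(F)F)[cH:3][cH:2]1.FC(F)[C:9]#[CH:4]>>O=C1O[C@H:5]2[C:6](C(F)(F)F)=[CH:3][C@@H:2]1[CH:4]=[C:9]2C(F)F`

`O=c1o[cH:5][c:6](-c2ccccc2)[cH:3][cH:2]1.FC(F)[C:9]#[CH:4]>>O=C1O[C@@H:5]2[C:6](c3ccccc3)=[CH:3][C@H:2]1[CH:4]=[C:9]2C(F)F`

Taken from left to right as drawn, each of the two reactions is a Diels-Alder reaction of a 2-pyrone with an alkyne.

One group separates the two reactions: C6 of the pyrone carries a trifluoromethyl group in the trifluoromethyl member and a phenyl group in the phenyl member. The left-hand side of each member holds two molecules. One is the pyrone, a six-membered ring that runs from the ring oxygen through the carbonyl carbon to C2, C3, C6 and C5. The other is an alkyne, whose C4 carries hydrogen and whose C9 carries a difluoromethyl group. The right-hand side holds one molecule, a bridged bicycle with C2 and C5 as its bridgeheads. Three two-atom bridges link them: C3 and C6, C4 and C9, and the carbonyl carbon with the ring oxygen. Two bonds are new on the right-hand side, C2-C4 and C5-C9, in both members. No bond between two atoms is gone. C2-C3 drops to a single bond, C6-C5 drops to a single bond, and C3-C6 rises to a double bond. C4-C9, a triple bond on the left-hand side, is a double bond on the right-hand side. The changed group stands on C6 on both sides. C6 is itself an atom whose bonds change, through C3-C6 and C6-C5. It lies next to C5, one end of the new bond C5-C9, and two bonds from C2, one end of the new bond C2-C4.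

One definition serves both members: right-hand side less left-hand side, taken between the separate, relaxed molecules of the two sides; gas phase and electronic energy are common to the four reaction energies; the same structures, those optimised at B3LYP-D3(BJ)/def2-SVP, are used at both levels; lower means further towards the negative; at 1.0 kcal/mol or less apart, two reaction energies are too close to call.

The trifluoromethyl member's reaction energy at M06-2X/def2-TZVP amounts to -40.0 kcal/mol, the phenyl member's to -41.6 kcal/mol, so that the phenyl member lies 1.6 kcal/mol lower.

For the reaction energy at ωB97M-V/def2-TZVP the calculation returns -44.5 kcal/mol for the trifluoromethyl member and -46.5 kcal/mol for the phenyl member; the phenyl member's reaction energy is the lower of the two, by 2.0 kcal/mol.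

The phenyl member's reaction energy less the trifluoromethyl member's equals the energy of an exchange on paper, in which the phenyl member's reaction runs forwards and the trifluoromethyl member's backwards.

The trifluoromethyl member's reaction energy shifts by -4.5 kcal/mol between M06-2X/def2-TZVP and ωB97M-V/def2-TZVP; the phenyl member's shifts by -4.9 kcal/mol; with its sign, the difference is -1.6 kcal/mol before and -2.0 kcal/mol after the change, 0.4 kcal/mol apart.

For this class the count runs over 550 pairs, which draw on 320 reactions: a pair's difference changes by a median of 0.5 kcal/mol, against 4.8 kcal/mol for a reaction energy alone, both as sizes; in eight pairs out of ten the change is 0.8 kcal/mol or less; of 435 pairs with a lower member at M06-2X/def2-TZVP, that member is still the lower at ωB97M-V/def2-TZVP in 402, the other one in none, and the call is too close in 33; the pairs counted for the class include this pair.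

If a further pair from the class is to be judged, take the difference at ωB97M-V/def2-TZVP to be its value at M06-2X/def2-TZVP: within 0.8 kcal/mol of that value eight times out of ten; of the 435 ranked pairs the ranking survives in 402; for a single reaction energy the median shift is 4.8 kcal/mol: at least twice a difference's 0.5 kcal/mol; the accuracy of either level is not what these counts test.

Carried over unchanged, this pair's difference would be off by 0.4 kcal/mol, within the 0.8 kcal/mol allowed; and the phenyl member keeps the lower reaction energy from M06-2X/def2-TZVP to ωB97M-V/def2-TZVP.

How often such an estimate holds was counted on some computed cases of the class; for further cases it may hold less often.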